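`Fc1ccccc1[C:7](=[CH2:6])[N-:1][N+:3]#[C:5]c1ccccc1`

A: One bond has to be made, C5-C6, and the drawing shows none that breaks outright. The step as drawn is `Fc1ccccc1[C:7](=[CH2:6])[N-:1][N+:3]#[C:5]c1ccccc1>>Fc1ccccc1[C:7]1=[N:1][N:3]=[C:5](c2ccccc2)[CH2:6]1`.

B: As drawn, from left to right, this step is a 1,5-electrocyclisation of an N-vinyl nitrile imine.

A: Read the left side, `Fc1ccccc1[C:7](=[CH2:6])[N-:1][N+:3]#[C:5]c1ccccc1`. C6 is the methylene end of the vinyl unit. C7, the carbon at the other end of that unit, carries the fluorophenyl group and is bonded to N1. N1 bears the formal negative charge and N3 the formal positive charge. N3 is triply bonded to C5, which carries the phenyl group.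

B: So the chain runs C6, C7, N1, N3, C5, and joining its two ends closes a ring. The right side, `Fc1ccccc1[C:7]1=[N:1][N:3]=[C:5](c2ccccc2)[CH2:6]1`, holds a five-membered ring. C6 keeps its two hydrogens there, and N1 and N3 carry no formal charge.

A: The drawn bonds around that ring change too. N1-C7 rises to a double bond and C7-C6 drops to a single bond. C5-N3 is triple on the left and double on the right. The phenyl group on C5 and the fluorophenyl group on C7 stand unchanged on both sides.

B: Then I want C5-C6 watched along the path, with the energy beside it, from the left side to the right.

A: On energies, barriers are counted from the minimum at the reactant end of the path; unless something else is named they are given in electronic energy, in the gas phase, at B3LYP-D3(BJ)/def2-SVP. On bonds, the charges are IAO charges and the bond orders are of Wiberg's kind, in the IAO basis.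

B: Where does the transition state lie?

A: The transition state comes at 31% of the stretch of the path in which the bonds change.

B: What do C5 and C6 look like there?

A: Across C5-C6, at 31% of the stretch of the path in which the bonds change the electronic energy at B3LYP-D3(BJ)/def2-SVP in the gas phase is 15.9 kcal/mol above the minimum at the reactant end of the path, with C5-C6 at 2.42 Å (bond order 0.31).

B: How high is the barrier, then?

A: The path carries a barrier in electronic energy above the minimum at the reactant end of the path at B3LYP-D3(BJ)/def2-SVP in the gas phase that comes to 15.9 kcal/mol. Beside it stands a barrier in electronic energy above the minimum at the reactant end of the path at ωB97M-V/def2-TZVP//B3LYP-D3(BJ)/def2-SVP in the gas phase that comes to 12.4 kcal/mol.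

B: How far has the bond change come at the transition state?

A: Judged by how far the bond change has come at the transition state, 26% (under 40% early, over 60% late), the transition state is early; the per cent of the stretch says where it lies on the way, which is another measure.

B: And where is C5-C6 half changed?

A: C5-C6 is half changed at 49% of the stretch of the path in which the bonds change. The path has a single stage.

B: What stands at C5-C6 once the transition state is passed?

A: At 75% of the stretch of the path in which the bonds change the electronic energy at B3LYP-D3(BJ)/def2-SVP in the gas phase is 4.5 kcal/mol below the minimum at the reactant end of the path, with C5-C6 at 1.93 Å (bond order 0.82). The point at 75% of that stretch is not the path's end: its energy stands 39.4 kcal/mol above the minimum at the product end of the path. The step has a reaction energy in electronic energy between the minima at the two ends of the path at B3LYP-D3(BJ)/def2-SVP in the gas phase that comes to -43.9 kcal/mol. On the same geometries the more reliable ωB97M-V/def2-TZVP gives this step a reaction energy of -54.5 kcal/mol.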